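`C[N:8]=[N+:1]=[N-:2].c1coc([C:4]#[CH:7])n1>>C[n:8]1[n:1][n:2][c:4](-c2ncco2)[cH:7]1`

`C=C[N:8]=[N+:1]=[N-:2].c1coc([C:4]#[CH:7])n1>>C=C[n:8]1[n:1][n:2][c:4](-c2ncco2)[cH:7]1`

As drawn, from left to right, either reaction is a 1,3-dipolar cycloaddition of an azide to an alkyne.

The single change between the two structures is the group on N8 of the azide: the methyl member carries a methyl group there, the vinyl member a vinyl group. Each azide is a chain of three nitrogens, N8, N1 and N2, drawn with a formal positive charge on N1 and a formal negative charge on N2. Its partner, the same molecule in both reactions, is a terminal alkyne: C7 carries a hydrogen, and C4 carries an oxazole ring, attached through the ring carbon between oxygen and nitrogen. Two new bonds form in both reactions, N8-C7 and N2-C4, and no bond breaks as drawn. C7-C4, a triple bond in the alkyne, stays as a ring bond in the product, and N8-N1 and N1-N2 stay as ring bonds too. N8 is one of the atoms that gains a bond, so the changed group sits directly on a reacting atom. The carbon-carbon double bond of the vinyl group stays as drawn, outside the new ring. Each product has a five-membered ring of three nitrogens and two carbons. It keeps the oxazole on C4, a hydrogen on C7, and the methyl or the vinyl group on N8.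

A barrier means, for both members, the height above the separated molecules; each structure is the one optimised at B3LYP-D3(BJ)/def2-SVP, whatever the level of its energy; the barriers are told in electronic energy, in the gas phase; gaps of 1.0 kcal/mol or less are left uncalled. At M06-2X/def2-TZVP one finds a barrier of 20.8 kcal/mol for the methyl member and of 22.4 kcal/mol for the vinyl member; the gap is 1.6 kcal/mol, and the lower barrier is the methyl member's. The methyl member's barrier stands at 18.5 kcal/mol and the vinyl member's at 20.0 kcal/mol at ωB97M-V/def2-TZVP: the methyl member has the lower one, by 1.5 kcal/mol. From M06-2X/def2-TZVP to ωB97M-V/def2-TZVP the methyl member's barrier moves by -2.3 kcal/mol and the vinyl member's by -2.4 kcal/mol; the gap between the two, counted as the vinyl member's barrier less the methyl member's, changes from +1.6 kcal/mol to +1.5 kcal/mol, by 0.1 kcal/mol. For the 420 pairs counted in this class, which 327 reactions make up, the same change of level moves a barrier by 2.6 kcal/mol in the median and a pair's gap by 0.1 kcal/mol, sizes without sign; eight of ten gaps move by 0.3 kcal/mol or less; among the 229 pairs with a called gap at M06-2X/def2-TZVP the order is the same at ωB97M-V/def2-TZVP for 217, the other way round for none and too close to call for 12; this pair is among those counted. As for a further pair of this class, take the gap at M06-2X/def2-TZVP as the estimate of the gap at ωB97M-V/def2-TZVP, usually to within 0.3 kcal/mol; a single barrier is another matter: its median move, 2.6 kcal/mol, is at least twice the gap's, 0.1 kcal/mol; how true either level is lies outside these numbers. This pair's gap moves by 0.1 kcal/mol, within the 0.3 kcal/mol that eight of ten keep; and the order stands: the lower barrier is the methyl member's at M06-2X/def2-TZVP and at ωB97M-V/def2-TZVP.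

How often such an estimate holds was counted on some computed cases of the class; for further cases it may hold less often.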